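`CC(C)/[CH:4]=[S+:3]/[O-:8].C[C:2](c1ccco1)=[CH2:9]>>CC(C)[C@@H:4]1[S:3][O:8][C@@:2](C)(c2ccco2)[CH2:9]1`

`CC(C)/[CH:4]=[S+:3]/[O-:8].CC[C:2](C)=[CH2:9]>>CC[C@@:2]1(C)[O:8][S:3][C@H:4](C(C)C)[CH2:9]1`

Each of the two reactions drawn here, read from left to right, is a 1,3-dipolar cycloaddition of a sulfine (a thiocarbonyl oxide) to an alkene.

The single change between the two structures lies on C2 of the alkene: the 2-furyl member bears a 2-furyl group there, and the ethyl member bears an ethyl group. The sulfine is the same molecule in both. Its carbon, C4, bears one hydrogen and an isopropyl group and is double-bonded to S3. S3 bears a formal positive charge and is singly bonded to O8, which bears a formal negative charge. In each alkene, the terminal methylene carbon C9 is double-bonded to C2, and C2 also bears a methyl group. Two bonds form, C4-C9 and O8-C2. C4-S3 drops to a single bond, and C9-C2 drops to a single bond. The changed group therefore sits directly on a reacting atom, C2, the carbon that takes on the new bond to O8. Each product is a saturated five-membered ring of C4, S3, O8, C2 and C9, with sulfur and oxygen adjacent and neither formal charge remaining. In this ring, C4 bears the isopropyl group, C9 is a methylene carbon, and C2 bears the methyl group and the changed group.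

At 1.0 kcal/mol or less a gap counts as too close to call; no structure is optimised anew for the other kind of energy: geometries and harmonic frequencies are those of B3LYP-D3(BJ)/def2-SVP; a barrier means, for both members, the height above the separated molecules; the level and the medium stay the same throughout: B3LYP-D3(BJ)/def2-SVP, in the gas phase; 298.15 K and 1 atm, ideal gas, are the conditions of the free energies; two freely moving molecules have become one body at the saddle point, which trades translation and rotation for vibration, and the free energy counts this trade where the electronic energy does not. Each member's transition state is the endo one; the exo paths are not compared here. Endo and exo go by the alkene's methyl group here, and not by the group that is varied. In electronic energy one finds a barrier of 5.6 kcal/mol for the 2-furyl member and of 6.5 kcal/mol for the ethyl member: the two lie 0.9 kcal/mol apart, too close to call. In free energy the calculation gives 19.4 kcal/mol for the 2-furyl member and 20.6 kcal/mol for the ethyl member, a gap of 1.2 kcal/mol with the 2-furyl member as the lower. The change from electronic energy to free energy moves the 2-furyl member's barrier by +13.8 kcal/mol and the ethyl member's by +14.1 kcal/mol; the gap between the two, counted as the ethyl member's barrier less the 2-furyl member's, changes from +0.9 kcal/mol to +1.2 kcal/mol, by 0.3 kcal/mol. Taking the counted pairs of the class together, 450 pairs of 356 reactions, a gap moves by 0.4 kcal/mol in the median where a barrier moves by 14.8 kcal/mol (sizes alone), and by 0.8 kcal/mol or less in eight pairs of ten; taken over the 302 pairs whose gap is called in electronic energy: the same order in free energy in 250, the other order in none, too close to call in 52; this pair is among those counted. When a further pair of the class is taken up, the gap in electronic energy carries over to free energy as it is, within 0.8 kcal/mol in eight cases of ten; the barriers themselves move at least twice as far: 14.8 kcal/mol in the median against 0.4 kcal/mol; these numbers leave aside how near the harmonic treatment comes to the truth. Worked on this pair: a move of 0.3 kcal/mol, within the allowance of 0.8 kcal/mol; in electronic energy the two are too close to call; in free energy the 2-furyl member has the lower barrier.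

How often such an estimate holds was counted on some computed cases of the class; for further cases it may hold less often.

Oxidised sulfur needs a larger basis than def2-SVP. Outside that comparison, on the same geometries, the more reliable ωB97M-V/def2-TZVP gives electronic barriers of 16.9 kcal/mol for the 2-furyl member and 16.9 kcal/mol for the ethyl member.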